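Only the drawn structures, the bonds that change, the level and the medium lay before the forecaster, and no number of the calculation reached it. The step in question is `COC(=O)[C:7]1=[CH:4][C@H:3]2[C@H](C)[C@@H](OC)[C@@H:9]1[O:2][C:1]2=O>>COC(=O)[C:7]1=[CH:9][C@H](OC)[C@@H](C)[CH:3]=[CH:4]1.O=[C:1]=[O:2]`. The step drawn here, read from left to right, is a retro-Diels-Alder loss of carbon dioxide from the bicyclic adduct of a 2-pyrone and an alkene.

In the drawing, C7 carries the ester group and is joined by a double bond to C4. The six-membered carbon ring runs from C7 through C4, C3, the carbon with the methyl group and the carbon with the methoxy group to C9. A bridge of O2 and the carbonyl carbon C1 spans that ring from C9 to C3. The bonds C3-C1 and C9-O2 break in the same step, and the bridge leaves as carbon dioxide. In the drawn products C3-C4 rises to a double bond, C7-C9 rises to a double bond, C4-C7 drops to a single bond and O2-C1 rises to a double bond.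

From this drawing the forecaster reasoned that the gain on the way to the products would lie mainly in the strong double bonds of carbon dioxide. The forecaster argued that the product diene would bring no special gain of its own. It thought that the ester group on C7 should help slightly by conjugating with the new diene. From these points the forecaster inferred a value for the barrier. For the geometry the forecaster judged the carbon-oxygen bond to be the weaker of the two. It reasoned that the lone pairs on O2 could begin to form the second carbonyl bond of carbon dioxide. It expected C9-O2 to stretch less than C3-C1, and it expected C3-C1 to carry the larger share of the motion. The forecaster assumed that the diene would be only partly formed at the transition state, and it concluded that the transition state would be central.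

The calculation locates a saddle point with a single imaginary frequency of 516i cm-1, and the path has a single stage. How high does that saddle point lie? Energies are given in electronic energy at ωB97M-V/def2-TZVP//B3LYP-D3(BJ)/def2-SVP in the gas phase, unless something else is named, and a barrier is counted from the minimum at the reactant end of the path. On the geometries optimised at B3LYP-D3(BJ)/def2-SVP, the saddle point's and those of the minima on both sides, the barrier in electronic energy above the minimum at the reactant end of the path in the gas phase comes to 34.1 kcal/mol at B3LYP-D3(BJ)/def2-SVP, 37.1 kcal/mol at PBE0-D3(BJ)/def2-TZVP, 41.5 kcal/mol at ωB97X-D/def2-SVP, 38.6 kcal/mol at ωB97X-D/def2-TZVP and 40.2 kcal/mol at ωB97M-V/def2-TZVP. The blind forecast of 32.0 kcal/mol for the barrier in electronic energy above the minimum at the reactant end of the path at ωB97M-V/def2-TZVP//B3LYP-D3(BJ)/def2-SVP in the gas phase lies 8.2 kcal/mol under the calculated value. For the step as a whole the calculation arrives at a -2.0 kcal/mol reaction energy in electronic energy between the minima at the two ends of the path at ωB97M-V/def2-TZVP//B3LYP-D3(BJ)/def2-SVP in the gas phase.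

The geometry of the saddle point comes next. The carbon-carbon bond of the bridge opens at a C3-C1 distance of 1.53 Å at the reactant end of the path and comes to a C3-C1 distance of 1.82 Å at the transition state. The forecast of 2.25 Å for C3-C1 is 0.43 Å longer than the calculated value. The carbon-oxygen bond of the bridge opens at a C9-O2 distance of 1.44 Å at the reactant end of the path and comes to a C9-O2 distance of 2.16 Å at the transition state. The forecast of 2.05 Å for C9-O2 is 0.11 Å shorter than the calculated value and counts as a hit. But the forecast that C9-O2 would stretch less than C3-C1 does not hold: C9-O2 stretches more.

The electronic side of the same structure needs its own yardstick: bond orders are Wiberg bond orders in the IAO basis and charges are IAO charges, at B3LYP-D3(BJ)/def2-SVP. On that yardstick the saddle point shows a C3-C1 bond order of 0.56 at the transition state and a C9-O2 bond order of 0.28. Along the ring the optimised structure has a C3-C4 bond order of 1.31, a C7-C9 bond order of 1.39 and a C4-C7 bond order of 1.37. In the departing bridge stands an O2-C1 bond order of 1.51. The bridge oxygen carries -0.34 e on O2 at the reactant end of the path and then -0.43 e on O2 at the transition state. The bridge carbon carries 0.51 e on C1 at the reactant end of the path and then 0.53 e on C1 at the transition state.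

What remains is the position of the saddle point on the path. C3-C1 stands at 41% of its change in bond order, and C9-O2 stands at 70% of its change in bond order. On average the two breaking bonds stand at 55% of their change in bond order. The blind forecast that the transition state would be central holds: this is a central transition state.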